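`FC(F)[C:6]#[N+:1][S-:7].CCS(=O)(=O)[C:5]#[N:3]`

Start with the bonds you have to make: C6-N3 and S7-C5. Those two are the new ones, so keep your eye on them all the way. Two further bonds deserve a glance, C6-N1 and N3-C5: each is drawn triple on the left and as a ring bond on the right. No bond is drawn as breaking completely, and every reacting atom stays joined to its old neighbours.

Here is the reaction as drawn: `FC(F)[C:6]#[N+:1][S-:7].CCS(=O)(=O)[C:5]#[N:3]>>CCS(=O)(=O)[c:5]1[s:7][n:1][c:6](C(F)F)[n:3]1`. As drawn, from left to right, this step is a 1,3-dipolar cycloaddition of a nitrile sulfide to a nitrile.

Read the left side with me. In `FC(F)[C:6]#[N+:1][S-:7]`, C6 carries the difluoromethyl group and a triple bond to N1, and N1 carries S7; the formal charges are plus on N1 and minus on S7. In `CCS(=O)(=O)[C:5]#[N:3]`, C5 carries the ethylsulfonyl group and a triple bond to N3. Now the right side. The product `CCS(=O)(=O)[c:5]1[n:3][c:6](C(F)F)[n:1][s:7]1` contains a five-membered ring. Walk around that ring and you meet C5, S7, N1, C6 and N3, and then C5 again. C5 keeps the ethylsulfonyl group and C6 keeps the difluoromethyl group. In that ring S7 is bonded to C5 and N3 to C6.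

The drawing stops there. What is open is the path: where its transition state lies, how high it stands, and how the two new bonds change along it. You need two conventions to walk it. The first: what follows is electronic energy at B3LYP-D3(BJ)/def2-SVP in the gas phase wherever nothing else is named, with each barrier counted from the complex of the two partners. The second: bond orders are Wiberg bond orders in the IAO basis.

Now look at C6-N3 and S7-C5 on the path: 1% into the stretch of the path in which the bonds change, the electronic energy at B3LYP-D3(BJ)/def2-SVP in the gas phase stands at 2.1 kcal/mol above the complex of the two partners; C6-N3 is 2.66 Å long (bond order 0.05), S7-C5 is 2.75 Å long (0.13).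

Where does the transition state lie? The transition state lies at 30% of the stretch of the path in which the bonds change.

How far have the bonds come there? Judged by how far the bond changes have come at the transition state, 17% on average (under 40% early, over 60% late), the transition state is early; the per cent of the stretch says where it lies on the way, which is another measure.

And how high is it? That climb comes out as a barrier of 4.1 kcal/mol in electronic energy above the complex of the two partners at B3LYP-D3(BJ)/def2-SVP in the gas phase. Beside it stands a barrier of 5.9 kcal/mol in electronic energy above the complex of the two partners at ωB97M-V/def2-TZVP//B3LYP-D3(BJ)/def2-SVP in the gas phase.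

Along the path the bonds change in one stage.

Do S7-C5 and C6-N3 change together, or one after the other? Along the path S7-C5 and C6-N3 change together.

Return now to C6-N3 and S7-C5: 50% into the stretch of the path in which the bonds change, the electronic energy at B3LYP-D3(BJ)/def2-SVP in the gas phase stands at 0.6 kcal/mol above the complex of the two partners; C6-N3 is 2.04 Å long (bond order 0.42), S7-C5 is 2.31 Å long (0.49).

At 50% of that stretch the path is not yet at its end: the energy there lies 57.1 kcal/mol above the minimum at the product end of the path. For the whole step the calculation finds a -56.5 kcal/mol reaction energy in electronic energy between the minima at the two ends of the path at B3LYP-D3(BJ)/def2-SVP in the gas phase.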